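`CC(C)(C)[C:3]([CH2:5][O:8][CH:1]=[CH2:9])=[CH2:4]`

C9-C4 is the new carbon-carbon bond to make, and O8-C5 is the carbon-oxygen bond that breaks. In the same step, C1-O8 rises to a double bond and C5-C3 rises to a double bond, while C9-C1 drops to a single bond and C3-C4 drops to a single bond. As a bench chemist, I start by drawing what carries those changes.

The starting material is `C=COCC(=C)C(C)(C)C`, which with its labels reads `CC(C)(C)[C:3]([CH2:5][O:8][CH:1]=[CH2:9])=[CH2:4]`. It is an open-chain ether, with no ring anywhere in the drawing. The oxygen, O8, holds two different carbon arms. On one side stands C1, which bears one hydrogen and carries a double bond out to C9, a terminal methylene. On the other side stands C5, a methylene that links the oxygen to C3. C3 in turn carries a double bond out to C4, also a terminal methylene. The one substituent on this skeleton is a tert-butyl group, and it stands on C3, the middle carbon of the three-carbon unit made up of C5, C3 and C4. C1, C9, C4 and C5 carry hydrogens and nothing else beyond the chain itself.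

Going round the reacting atoms in turn, C1, O8, C5, C3, C4 and C9, gives a ring of six atoms at the transition state, and this ring is a chair.

The product is `C=C(CCC=O)C(C)(C)C`, labelled `CC(C)(C)[C:3](=[CH2:5])[CH2:4][CH2:9][CH:1]=[O:8]`, an isomer of the starting material. It is an aldehyde: O8 is now the carbonyl oxygen on C1, and C1 keeps its one hydrogen. From C1 the chain runs through two methylene groups, C9 and C4, to C3. C5, which once held the oxygen, is now a terminal methylene on C3. The tert-butyl group stays on C3, so in the product it stands on an alkene carbon at the far end of the chain from the aldehyde.

A card of this reaction's class is counted over 55 reactions that we have computed ourselves, each with a path that joins its two ends; each is, as drawn, a Claisen-type [3,3]-sigmatropic rearrangement of an allyl vinyl or allyl aryl ether, sulfide or amine; all of them are computed here along the path that passes through a chair-shaped saddle point, and start from a 5-substituted allyl vinyl ether. At ωB97M-V/def2-TZVP//B3LYP-D3(BJ)/def2-SVP in the gas phase, all energies are electronic; a barrier counts from the minimum at the reactant end of the path. From 26.8 kcal/mol to 32.8 kcal/mol run the middle eight tenths of the card's barriers; the median of all is 30.3 kcal/mol. As an estimate for a member left out, the median of the others has a mean absolute error of 1.9 kcal/mol; for 62% of the members it lies within two kcal/mol. For this reaction the estimate, the median of the other members, is 30.3 kcal/mol. Calculated, the barrier is 32.1 kcal/mol. Among the card's barriers this one lies inside the span that holds eight of ten. At 1.8 kcal/mol too low, the estimate's miss is about as large as the card's mean error of 1.9 kcal/mol. At the saddle point, C9-C4 measures 2.24 Å to 2.38 Å in eight of ten of the card's reactions, 2.32 Å by the card's estimate and 2.35 Å in the calculation; O8-C5 measures 1.82 Å to 1.93 Å in eight of ten of the card's reactions, 1.90 Å by the card's estimate and 1.94 Å in the calculation. The saddle point is central, judged by how far the bond changes have come.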